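`CC(C)[C:8]#[N+:6][O-:1].C/[CH:7]=[CH:2]/C=O`

Let us start at the board with the bonds. C8-C2 forms and O1-C7 forms; those are the two new bonds. Beside them, the triple bond C8-N6 drops to a double bond, and the double bond C2-C7 drops to a single bond.

The molecule carrying the isopropyl group is `CC(C)[C:8]#[N+:6][O-:1]`: C8 is triply bonded to N6, N6 bears the formal positive charge, and O1 at the end bears the negative one. Its partner is `C/[CH:7]=[CH:2]/C=O`, where C7 holds the methyl group and C2 holds the aldehyde group. We join the carbon end C8 to C2 and the oxygen end O1 to C7, and we draw `CC(C)[C:8]1=[N:6][O:1][C@@H:7](C)[C@@H:2]1C=O`, a ring in which the aldehyde group stands next to C8 and the methyl group next to O1.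

At the saddle point the reacting atoms O1, N6, C8, C2 and C7 form a ring of five atoms, and the aldehyde's carbonyl group is s-trans to the reacting double bond C2-C7. The saddle point and the minima on both sides of it are optimised once; every other level is a single point on those structures.

Here is what we leave open. How high is the barrier at the level that found the structures? What do the other levels give for the very same step? And how large is each shift?

We need a convention before any energy goes on the board: the level is B3LYP-D3(BJ)/def2-SVP in the gas phase and the energies are given in electronic energy, unless something else is named; a barrier is counted from the separated molecules.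

With that settled, the geometry's own level gives a barrier of 4.6 kcal/mol in electronic energy above the separated molecules at B3LYP-D3(BJ)/def2-SVP in the gas phase. With the dispersion term left off, the calculation finds a barrier of 12.6 kcal/mol in electronic energy above the separated molecules at B3LYP/def2-SVP//B3LYP-D3(BJ)/def2-SVP in the gas phase. Keeping that functional and changing the basis set, we write down a barrier of 11.4 kcal/mol in electronic energy above the separated molecules at B3LYP/6-31G(d)//B3LYP-D3(BJ)/def2-SVP in the gas phase. Next on the board comes a barrier of 12.0 kcal/mol in electronic energy above the separated molecules at M06-2X/def2-TZVP//B3LYP-D3(BJ)/def2-SVP in the gas phase. The last entry in this column is a barrier of 11.7 kcal/mol in electronic energy above the separated molecules at ωB97X-D/def2-TZVP//B3LYP-D3(BJ)/def2-SVP in the gas phase.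

Now the reaction energies, in the same order. We begin with a reaction energy of -38.7 kcal/mol in electronic energy between the separate, relaxed molecules of the two sides at B3LYP-D3(BJ)/def2-SVP in the gas phase. Then we have a reaction energy of -30.9 kcal/mol in electronic energy between the separate, relaxed molecules of the two sides at B3LYP/def2-SVP//B3LYP-D3(BJ)/def2-SVP in the gas phase. Beside it stands a reaction energy of -33.6 kcal/mol in electronic energy between the separate, relaxed molecules of the two sides at B3LYP/6-31G(d)//B3LYP-D3(BJ)/def2-SVP in the gas phase. The fourth entry is a reaction energy of -40.9 kcal/mol in electronic energy between the separate, relaxed molecules of the two sides at M06-2X/def2-TZVP//B3LYP-D3(BJ)/def2-SVP in the gas phase. The column closes with a reaction energy of -40.2 kcal/mol in electronic energy between the separate, relaxed molecules of the two sides at ωB97X-D/def2-TZVP//B3LYP-D3(BJ)/def2-SVP in the gas phase.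

Only now the shifts against the geometry's own level. At B3LYP-D3(BJ)/def2-SVP, in electronic energy, the D3(BJ) dispersion term lowers the barrier, counted from the separated molecules, by 8.0 kcal/mol. In electronic energy in the gas phase, the change from B3LYP-D3(BJ)/def2-SVP to B3LYP/6-31G(d)//B3LYP-D3(BJ)/def2-SVP raises the barrier, counted from the separated molecules, by 6.8 kcal/mol. In electronic energy in the gas phase, the change from B3LYP-D3(BJ)/def2-SVP to M06-2X/def2-TZVP//B3LYP-D3(BJ)/def2-SVP raises the barrier, counted from the separated molecules, by 7.4 kcal/mol. In electronic energy in the gas phase, the change from B3LYP-D3(BJ)/def2-SVP to ωB97X-D/def2-TZVP//B3LYP-D3(BJ)/def2-SVP raises the barrier, counted from the separated molecules, by 7.1 kcal/mol.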